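What stands on the reacting atoms? The reactant is `CC(C)[C:3]1=[CH:9][C:1](=O)[C@H:6]1Cl`, and its ring has four members, all of them carbon. C3 carries the isopropyl group and is doubly bonded to C9, which carries one hydrogen. C1 is the carbonyl carbon, bonded to C9 and to C6. C6 carries the chlorine and one hydrogen, and it is bonded to both C1 and C3. The chlorine therefore stands on a ring carbon next to the carbonyl carbon, and the isopropyl group stands on the ring carbon at the other side of C6.

Which bond is lost? The reaction as drawn is `CC(C)[C:3]1=[CH:9][C:1](=O)[C@H:6]1Cl>>CC(C)/[C:3]([CH:9]=[C:1]=O)=[CH:6]/Cl`. One molecule goes in and one comes out, and the ring is gone from the product. C1-C6 breaks, the bond between the carbonyl carbon and the carbon that bears the chlorine. No pair of atoms that is unbonded in the reactant is bonded in the product.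

What becomes of the other ring bonds? C1-C9 rises to a double bond, so C1 becomes the central carbon of a ketene unit, doubly bonded to C9 and to its oxygen. C3-C6 rises to a double bond. C9-C3 drops to a single bond. All of these changes belong to the same step.

Where do the groups end up? The isopropyl group remains on C3, and the chlorine remains on C6, which is now the terminal carbon of an alkene. C6 and C9 each keep their one hydrogen. The product is the open chain `CC(C)/[C:3]([CH:9]=[C:1]=O)=[CH:6]/Cl`, in which the four former ring carbons run in the order C6, C3, C9, C1, and the oxygen caps the chain at C1.

No structure was relaxed in a solvent: each number there rests on single points at the gas-phase geometries and is set against the gas phase; energies are electronic, at B3LYP-D3(BJ)/def2-SVP, the barrier counted from the minimum at the reactant end of the path; 0.5 kcal/mol or less counts as about the same.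

The calculation assigns this ring opening a barrier of 33.3 kcal/mol in the gas phase.

The conductor-like model raises the barrier by 1.5 kcal/mol in acetonitrile and raises it by 0.8 kcal/mol in toluene.

SMD raises the barrier by 1.9 kcal/mol in acetonitrile and raises it by 1.3 kcal/mol in toluene.

For each solvent the two continuum models, the conductor-like one and SMD, give barriers within 0.5 kcal/mol of each other.

The charges are IAO charges.

The labelled atoms are C1, the carbonyl carbon; C3, the carbon with the isopropyl group; C6, the carbon with the chlorine; and C9, the carbon with one hydrogen between C1 and C3; at them C1-C6 breaks, C1-C9 rises to a double bond, C3-C6 rises to a double bond and C9-C3 drops to a single bond.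

At the transition state the labelled atoms bear 0.26 e more charge, signs aside, than at the reactant end of the path.

Take 100 steps computed alike whose labelled atoms bear over 0.10 e more charge, signs aside, at the transition state: acetonitrile in the conductor-like model lowers the barrier in 64 of them, leaves it about the same in 20 and raises it in 16; this step is among the 16 with the higher barrier; in SMD acetonitrile raises this step's barrier.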